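Student: Which bonds are made and broken in `CCOC(=O)[N-:8]/[N+:7](C)=[N:1]/C.C[CH:3]=[CH2:9]>>CCOC(=O)[N:8]1[N:7](C)[N:1](C)[CH2:9][C@@H:3]1C`, and what does the count of molecules tell me here?

Tutor: N1-C9 and N8-C3 are the two bonds to make. What gives way is one bond of each double bond: N1-N7 drops to a single bond, and C9-C3 drops to a single bond. As drawn, from left to right, this step is a 1,3-dipolar cycloaddition of an azimine to an alkene. The azimine is `CCOC(=O)[N-:8]/[N+:7](C)=[N:1]/C`, an open chain of three nitrogens, N8, N7 and N1. N8 carries the formal negative charge and an ethoxycarbonyl group, N7 carries the formal positive charge and a methyl group, and N1 carries a methyl group of its own. The alkene is propene, `[CH2:9]=[CH:3]C`, with a methyl group on C3, and C9 is its methylene end. The product, `CCOC(=O)[N:8]1[C@@H:3](C)[CH2:9][N:1](C)[N:7]1C`, is one neutral molecule: a five-membered ring of N8, N7, N1, C9 and C3, in which the ethoxycarbonyl-bearing N8 is joined to the methyl-bearing C3. The formal charges on N8 and N7 are gone. C3 is a stereocentre in the product, drawn with one configuration.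

Both reaction energies are differences between the separate, relaxed molecules of the two sides, product side less reactant side; in this class two molecules become one; everything here is at B3LYP-D3(BJ)/def2-SVP in the gas phase, the geometries and harmonic frequencies too; each species counts as an ideal gas at 1 atm, 298.15 K. This step has an electronic reaction energy of -49.3 kcal/mol; in free energy it stands at -31.2 kcal/mol: a correction of +18.1 kcal/mol. By itself the entropy term is +14.5 kcal/mol: of two molecules' translation and rotation only one molecule's is left in the product; the rest of the correction, +3.6 kcal/mol, is zero-point energy and thermal enthalpy. Across all classes, over 22,021 computed steps in which two molecules become one (none larger than 28 non-hydrogen atoms), +18.1 kcal/mol is the median correction, and from +16.1 kcal/mol to +19.7 kcal/mol lie four in five; without a class to go by, the estimate is the electronic reaction energy plus 18.1 kcal/mol, give or take 2.0 kcal/mol. That margin comes from the classes counted, most of them cycloadditions, and does not hold for every class: many steps that join two molecules add only about 15 kcal/mol. For the 232 steps counted in this class alone the correction has a median of +19.0 kcal/mol and spans +17.4 kcal/mol to +19.8 kcal/mol in four cases of five; this step lies inside that range. With the class known, add 19.0 kcal/mol to a further step's electronic reaction energy to get the one in free energy, with a margin of 1.6 kcal/mol, that range's farthest reach from its median; neither margin says how accurate a reaction energy is at this level: each measures the spread of the correction. For this step the coarser estimate, -31.2 kcal/mol, meets the computed value to the tenth. The class's rule on this step: -49.3 kcal/mol plus 19.0 kcal/mol gives -30.3 kcal/mol, 0.9 kcal/mol from the computed -31.2 kcal/mol, inside the class's margin of 1.6 kcal/mol; the nearer estimate is the coarser one.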